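Notes on a pair: the trifluoromethyl member `O=[C:8]1[C@@H:3]2[CH:10]=[C:5](C(F)(F)F)[C@H:11]([O:6]1)[CH:9]=[C:1]2c1cccs1>>O=[C:8]=[O:6].FC(F)(F)[c:5]1[cH:10][cH:3][c:1](-c2cccs2)[cH:9][cH:11]1` and the methyl member `C[C:5]1=[CH:10][C@@H:3]2[C:8](=O)[O:6][C@H:11]1[CH:9]=[C:1]2c1cccs1>>C[c:5]1[cH:10][cH:3][c:1](-c2cccs2)[cH:9][cH:11]1.O=[C:8]=[O:6]`.

The pair shown is made of two reactions of a single class: each time, from left to right as drawn, a retro-Diels-Alder loss of carbon dioxide from the bicyclic adduct of a 2-pyrone and an alkyne.

The one change: C5 carries a trifluoromethyl group in the trifluoromethyl member and a methyl group in the methyl member. Everything else here goes for both members. Left-hand side: one bicyclic molecule. Its carbon ring runs C3, C10, C5, C11, C9, C1, with double bonds at C10-C5 and C1-C9, and a thiophene ring hangs on C1. An ester bridge spans the ring from C3 to C11: C8 with its carbonyl oxygen, then O6. Right-hand side: two molecules, carbon dioxide and a benzene ring carrying the C5 group and the thiophene ring. Two bonds break, C3-C8 and C11-O6. The bridge leaves as carbon dioxide, and O6-C8 rises to a double bond. The carbon ring is redrawn as well: C10-C5, C1-C9, C3-C10, C3-C1, C5-C11 and C11-C9 are the bonds of the benzene ring on the right-hand side. Where the group sits: on the left-hand side, C5 is a double-bond carbon bonded directly to C11, one end of the breaking C11-O6, and two bonds from C3 by way of C10. The changed group therefore stands next to an atom that loses a bond. On the right-hand side it stands on the benzene ring at C5, between C10 and C11.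

Gas phase and electronic energy are common to the four reaction energies; lower means further towards the negative; at 1.0 kcal/mol or less apart, two reaction energies are too close to call; both reaction energies are defined alike: the difference between the separate, relaxed molecules of the two sides, with the left-hand side subtracted; at neither level is a structure relaxed again: reactants and products stand as optimised at B3LYP-D3(BJ)/def2-SVP.

The reaction energies at B3LYP-D3(BJ)/def2-SVP are -46.8 kcal/mol (the trifluoromethyl member) and -44.1 kcal/mol (the methyl member); the trifluoromethyl member's reaction energy is the lower of the two, by 2.7 kcal/mol.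

For the reaction energy at B3LYP-D3(BJ)/def2-TZVP the calculation returns -52.2 kcal/mol for the trifluoromethyl member and -49.2 kcal/mol for the methyl member: the trifluoromethyl member is lower in reaction energy by 3.0 kcal/mol.

Run the methyl member's reaction forwards and the trifluoromethyl member's backwards, on paper: the energy of that exchange is the methyl member's reaction energy less the trifluoromethyl member's.

The shifts from B3LYP-D3(BJ)/def2-SVP to B3LYP-D3(BJ)/def2-TZVP are -5.4 kcal/mol (the trifluoromethyl member) and -5.1 kcal/mol (the methyl member): the difference goes from +2.7 kcal/mol to +3.0 kcal/mol, a change of 0.3 kcal/mol.

The count for this class covers 329 pairs built from 247 reactions: a pair's difference changes by a median of 0.3 kcal/mol, against 5.4 kcal/mol for a reaction energy alone, both as sizes; in eight pairs out of ten the change is 0.5 kcal/mol or less; a lower member can be named at B3LYP-D3(BJ)/def2-SVP in 250 pairs: at B3LYP-D3(BJ)/def2-TZVP the same member is lower in 231, the other in none, and the call is too close in 19; this pair was itself counted for the class.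

If a further pair from the class is to be judged, no correction is applied: the difference at B3LYP-D3(BJ)/def2-SVP is taken over at B3LYP-D3(BJ)/def2-TZVP, and eight times out of ten that misses by 0.5 kcal/mol or less; the lower member stays the lower in 231 of 250 pairs that can be ranked; single reaction energies are shifted at least twice as much, 5.4 kcal/mol against 0.3 kcal/mol in the median; what is measured is the change of level, not the error of either level.

This pair's own difference changes by 0.3 kcal/mol between the two settings, within the rule's 0.5 kcal/mol; the trifluoromethyl member stays the lower member, at B3LYP-D3(BJ)/def2-SVP and at B3LYP-D3(BJ)/def2-TZVP.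

How often such an estimate holds was counted on some computed cases of the class; for further cases it may hold less often.

The reaction energies are better taken from ωB97M-V/def2-TZVP, which on the same geometries gives -43.7 kcal/mol for the trifluoromethyl member and -41.1 kcal/mol for the methyl member.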